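`C[C:3]1=[C:9](F)[CH2:4][S:5](=O)(=O)[CH2:7]1`

The question is what changes in the loss of sulfur dioxide from a five-membered cyclic sulfone when the group on C9 is fluoro in one member and trimethylsiloxy in the other. The fluoro member is `C[C:3]1=[C:9](F)[CH2:4][S:5](=O)(=O)[CH2:7]1` and the trimethylsiloxy member is `C[C:3]1=[C:9](O[Si](C)(C)C)[CH2:4][S:5](=O)(=O)[CH2:7]1`. In each ring S5 stands between the methylene carbons C4 and C7, C3 carries a methyl group, and C3 and C9 share the ring double bond. In the reaction C4-S5 and C7-S5 break, C4-C9 rises to a double bond, C3-C7 rises to a double bond, and C9-C3 drops to a single bond. The varied group thus stands on an atom whose bonds change in order, next to C4, whose bond to S5 breaks.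

The forecaster reasoned that electron density would flow from the two loosening bonds into the forming diene and onto the departing sulfur dioxide. The carbon skeleton would then carry slight positive character. A group pushing density into the forming diene should lower the barrier. The oxygen of the trimethylsiloxy group should give that help at C9, while fluorine should offer less as a weaker donor and strong inductive withdrawer. The forecaster expected the trimethylsiloxy member to have the lower barrier, and it guessed the size of the gap as well.

Barriers are counted from the reactant at its lowest located minimum; unless something else is named they are given in electronic energy, in the gas phase, at ωB97M-V/def2-TZVP//B3LYP-D3(BJ)/def2-SVP. The blind forecast that the trimethylsiloxy member would have the lower barrier holds: the barrier in electronic energy above the reactant at its lowest located minimum at ωB97M-V/def2-TZVP//B3LYP-D3(BJ)/def2-SVP in the gas phase for the fluoro member, 33.9 kcal/mol, is higher than that for the trimethylsiloxy member, 32.8 kcal/mol. On the size of the gap, the blind forecast of 2.0 kcal/mol for the gap by which the trimethylsiloxy member would lie below the other, both barriers taken in electronic energy above the reactant at its lowest located minimum at ωB97M-V/def2-TZVP//B3LYP-D3(BJ)/def2-SVP in the gas phase, came out 0.9 kcal/mol too large, which counts as a hit. For the one change made on C9, the barrier in electronic energy above the reactant at its lowest located minimum at ωB97M-V/def2-TZVP//B3LYP-D3(BJ)/def2-SVP in the gas phase of the trimethylsiloxy member lies 1.1 kcal/mol below that of the fluoro member.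

The change stands on C9, and C4 is its ring neighbour. The next bond to ask about is C4-S5. C4-S5 at the transition state of the fluoro member, 2.22 Å, is longer than that bond at the transition state of the trimethylsiloxy member, 2.05 Å. The bond orders are of Wiberg's kind, in the IAO basis, at B3LYP-D3(BJ)/def2-SVP. The share of its change in bond order that C4-S5 has made at the transition state of the fluoro member, 49%, is larger than that at the transition state of the trimethylsiloxy member, 34%.

The other breaking bond is C7-S5. The two members are about the same in the C7-S5 distance and the share of its change in bond order that C7-S5 has made, all at the transition state.

Inside each member the two breaking bonds can be set side by side. In the optimised structures, C4-S5 at the transition state of the fluoro member, 2.22 Å, is shorter than C7-S5, 2.35 Å. Likewise, C4-S5 at the transition state of the trimethylsiloxy member, 2.05 Å, is shorter than C7-S5, 2.37 Å. By bond order, at the transition state of the trimethylsiloxy member, C4-S5 is less advanced than C7-S5.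

Each transition state can also be placed along the path. The transition state is central in both members.

The step ends at sulfur dioxide and a diene, `C=C(C)C(=C)F` for the fluoro member and `C=C(C)C(=C)O[Si](C)(C)C` for the trimethylsiloxy member. The reaction energy in electronic energy between the separate, relaxed molecules of the two sides at ωB97M-V/def2-TZVP//B3LYP-D3(BJ)/def2-SVP in the gas phase for the fluoro member, 15.1 kcal/mol, is lower than that for the trimethylsiloxy member, 18.0 kcal/mol.

Does the C4-S5 distance at the transition state go along with the barrier in this pair?

In this pair the lower barrier in electronic energy above the reactant at its lowest located minimum at ωB97M-V/def2-TZVP//B3LYP-D3(BJ)/def2-SVP in the gas phase goes with the shorter C4-S5 distance at the transition state.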